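`c1ccc([C:4]#[N+:5][CH2-:9])cc1.C[C:2](C(F)F)=[O:7]`

The bonds to watch are C4-C2, C9-O7 and C2-O7, between labelled atoms of this reaction: `c1ccc([C:4]#[N+:5][CH2-:9])cc1.C[C:2](C(F)F)=[O:7]>>C[C@:2]1(C(F)F)[C:4](c2ccccc2)=[N:5][CH2:9][O:7]1`. As drawn, from left to right, this step is a 1,3-dipolar cycloaddition of a nitrile ylide to a carbonyl group.

On the left stand two molecules. One, `[CH2-:9][N+:5]#[C:4]c1ccccc1`, is the nitrile ylide, a chain of C4, N5 and C9 with a phenyl ring on C4. A triple bond joins C4 to N5, N5 carries a formal positive charge, and C9, a methylene end, carries a formal negative charge. The other, `C[C:2](=[O:7])C(F)F`, is a ketone: C2 is the carbonyl carbon, double-bonded to O7, and it bears a methyl group and a difluoromethyl group. On the right stands one molecule, `C[C@@:2]1(C(F)F)[O:7][CH2:9][N:5]=[C:4]1c1ccccc1`, with no formal charges. It holds a five-membered ring made of three carbons, one nitrogen and one oxygen. C4-C2 forms as a new bond, joining the carbon with the phenyl ring to the carbonyl carbon. C9-O7 forms as a new bond, joining the methylene end to the carbonyl oxygen. No bond breaks outright in the drawing. C2-O7 drops to a single bond, and O7 becomes the ring's ether oxygen, with C2 and C9 as its neighbours. The triple bond at C4 appears in the product as a double bond to N5, an imine unit within the ring. C2 now carries four different groups: O7, C4, the methyl group and the difluoromethyl group. The product is drawn with one definite configuration at that carbon.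

A reaction energy is the difference between the separate, relaxed molecules of the two sides; one set of geometries, optimised at B3LYP-D3(BJ)/def2-SVP, serves both levels; all energies are electronic energies in the gas phase. This step's reaction energy reads -58.6 kcal/mol at B3LYP-D3(BJ)/def2-SVP and -62.6 kcal/mol at ωB97M-V/def2-TZVP, a shift of -4.0 kcal/mol. Over 51 counted steps of this class, shifts run from -6.5 kcal/mol to -5.2 kcal/mol in eight cases of ten, with a median of -6.0 kcal/mol; this step is among those counted and lies over that span. Given a further step of the class, the reaction energy at ωB97M-V/def2-TZVP is estimated as the one at B3LYP-D3(BJ)/def2-SVP less 6.0 kcal/mol; 0.8 kcal/mol is the margin (how far that span reaches from its median); what the margin covers is the shift's spread among the counted steps, not the error of either level. For this step the rule yields -58.6 kcal/mol less 6.0 kcal/mol, that is -64.6 kcal/mol; the calculation at ωB97M-V/def2-TZVP has -62.6 kcal/mol; the two values lie 2.0 kcal/mol apart, outside the margin.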